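The six-membered ring of `O=[S@:6]1[O:4][CH2:8][CH:7]=[CH:9][C@@H:2]1c1cccc(Cl)c1` holds a sulfinyl sulfur, S6, bonded to the ring oxygen O4 and to C2. C2 carries the aryl ring, with its chlorine in the meta position, and O4 is bonded to the methylene carbon C8, while C7 and C9 share the ring double bond. The reaction as drawn is `O=[S@:6]1[O:4][CH2:8][CH:7]=[CH:9][C@@H:2]1c1cccc(Cl)c1>>O=[S:6]=[O:4].Clc1cccc(/[CH:2]=[CH:9]\[CH:7]=[CH2:8])c1`. The step drawn here, read from left to right, is a retro-hetero-Diels-Alder loss of sulfur dioxide from a sultine to a diene. The bonds C2-S6 and C8-O4 break. C9-C7 drops to a single bond, C2-C9 rises to a double bond, C7-C8 rises to a double bond, and O4-S6 rises to a double bond.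

The forecaster reasoned that a carbon-sulfur bond to a sulfinyl group should be weak, and that the carbon-oxygen bond should be polar. The forecaster argued that conjugation of the aryl ring with the new diene would stabilise the transition state. The forecaster concluded that these features should keep the barrier down. The forecaster reasoned that the reaction should still be uphill in electronic energy, since the entropy gain would be absent from it. The cis arrangement of the aryl and vinyl groups in the diene should cost some further energy.

Energies are given in electronic energy at ωB97M-V/def2-TZVP//B3LYP-D3(BJ)/def2-SVP in the gas phase, unless something else is named, and a barrier is counted from the reactant at its lowest located minimum. This step's numbers are for its endo transition state, which lies above the exo one. For the bare saddle point the calculation gives a 28.8 kcal/mol barrier in electronic energy above the reactant at its lowest located minimum at ωB97M-V/def2-TZVP//B3LYP-D3(BJ)/def2-SVP in the gas phase. On the height of this climb, the blind forecast of 28.0 kcal/mol for the barrier in electronic energy above the reactant at its lowest located minimum at ωB97M-V/def2-TZVP//B3LYP-D3(BJ)/def2-SVP in the gas phase was 0.8 kcal/mol too low, which counts as a hit. The zero-point term enters next, with a 27.1 kcal/mol barrier in electronic energy with zero-point energy above the reactant at its lowest located minimum at ωB97M-V/def2-TZVP//B3LYP-D3(BJ)/def2-SVP in the gas phase. Enthalpy comes then, with a 27.3 kcal/mol barrier in enthalpy above the reactant at its lowest located minimum at ωB97M-V/def2-TZVP//B3LYP-D3(BJ)/def2-SVP in the gas phase. The harmonic treatment of free energy yields a 27.4 kcal/mol barrier in free energy (harmonic, 1 atm) above the reactant at its lowest located minimum at ωB97M-V/def2-TZVP//B3LYP-D3(BJ)/def2-SVP in the gas phase. The treatment of low modes yields a 27.1 kcal/mol barrier in free energy (low modes after Grimme, 1 atm) above the reactant at its lowest located minimum at ωB97M-V/def2-TZVP//B3LYP-D3(BJ)/def2-SVP in the gas phase. A standard state fixes the reference pressure or concentration of each species to which a free energy refers; for a dissolved species it is a fixed concentration. At the concentration standard state, the two treatments yield a 27.4 kcal/mol barrier in free energy (harmonic, 1 M) above the reactant at its lowest located minimum at ωB97M-V/def2-TZVP//B3LYP-D3(BJ)/def2-SVP in the gas phase and a 27.1 kcal/mol barrier in free energy (low modes after Grimme, 1 M) above the reactant at its lowest located minimum at ωB97M-V/def2-TZVP//B3LYP-D3(BJ)/def2-SVP in the gas phase.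

The path ends with a reaction energy of 7.6 kcal/mol in electronic energy between the minima at the two ends of the path at ωB97M-V/def2-TZVP//B3LYP-D3(BJ)/def2-SVP in the gas phase. The smaller basis gives a reaction energy of 9.6 kcal/mol in electronic energy between the minima at the two ends of the path at B3LYP-D3(BJ)/def2-SVP in the gas phase. The step also has a reaction energy of 8.6 kcal/mol in electronic energy between the separate, relaxed molecules of the two sides at ωB97M-V/def2-TZVP//B3LYP-D3(BJ)/def2-SVP in the gas phase. As for the energy of the reaction, the blind forecast of 10.0 kcal/mol for the reaction energy in electronic energy between the separate, relaxed molecules of the two sides at ωB97M-V/def2-TZVP//B3LYP-D3(BJ)/def2-SVP in the gas phase was 1.4 kcal/mol too high, which counts as a hit.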